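`C/[C:4]([N:2]=[N+:5]=[N-:8])=[N:7]\c1ccc(C#N)cc1`

In every member of this series N7-N8 forms, C4-N2 rises to a double bond and N7-C4 and N2-N5 drop to single bonds. For the 4-cyanophenyl member the change is drawn as `C/[C:4]([N:2]=[N+:5]=[N-:8])=[N:7]\c1ccc(C#N)cc1>>C[c:4]1[n:2][n:5][n:8][n:7]1-c1ccc(C#N)cc1`. The step starts from one molecule and ends in one molecule: nothing leaves and nothing is added. The reactant carries a chain of three nitrogens, N2, N5 and N8, on C4, and C4 also holds a methyl group and a double bond to N7. The path from N7 to N8 in the reactant runs through C4, N2 and N5, so a ring closes when the two join. The product of each member is a five-membered ring of one carbon and four nitrogens, with the methyl group on that carbon and the varied group on a ring nitrogen.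

What differs sits on N7 itself, the atom that takes up the new bond. The group on N7 changes from member to member, while C4, its methyl group and the chain of three nitrogens stay the same throughout. Seven members bear a benzene ring joined to N7 through a ring carbon. Six of these carry one substituent opposite that carbon: the 4-cyanophenyl, 4-methoxyphenyl (`COc1ccc(/[N:7]=[C:4](\C)[N:2]=[N+:5]=[N-:8])cc1`), 4-bromophenyl, 4-nitrophenyl, 4-fluorophenyl and 4-chlorophenyl members. The 3,5-difluorophenyl member (`C/[C:4]([N:2]=[N+:5]=[N-:8])=[N:7]\c1cc(F)cc(F)c1`) carries two fluorines, each on a ring position next but one to that carbon. In the tert-butyl member (`C/[C:4]([N:2]=[N+:5]=[N-:8])=[N:7]\C(C)(C)C`) N7 is joined to a saturated carbon that holds three methyl groups.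

The questions open here concern the transition state and the energy of the step. By bond order is meant the Wiberg bond order in the IAO basis, by charge the IAO charge, at B3LYP-D3(BJ)/def2-SVP. How far has the new bond come at the transition state, and how are the charges placed at its two ends? How do the reaction energy and the barrier vary with the group on N7?

Take the new bond. The transition state is early in all eight members. Among the benzene rings, N7-N8 stands at 24% of its change in bond order at the transition state of the 4-methoxyphenyl member, and N7-N8 stands at 26% of its change in bond order at the transition state of the 4-nitrophenyl member. For the tert-butyl group on N7, N7-N8 stands at 22% of its change in bond order at the transition state of the tert-butyl member.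

Charge is the next quantity to compare across the members, beginning with the atom that bears the varied group. In rising order of the charge on N7 at the transition state: the tert-butyl member, -0.27 e; the 3,5-difluorophenyl member, -0.24 e, and the 4-bromophenyl member, -0.24 e, and the 4-chlorophenyl member, -0.24 e, and the 4-cyanophenyl member, -0.24 e, and the 4-fluorophenyl member, -0.24 e, and the 4-methoxyphenyl member, -0.24 e, and the 4-nitrophenyl member, -0.24 e, about the same. At the other end of the new bond the calculation places a charge of -0.09 e on N8 at the transition state of the tert-butyl member and a charge of -0.05 e on N8 at the transition state of the 4-nitrophenyl member.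

Energies enter at this point. Unless something else is named, an energy here is an electronic energy at ωB97M-V/def2-TZVP on geometries from B3LYP-D3(BJ)/def2-SVP in the gas phase, and a barrier is counted from the minimum at the reactant end of the path. How does the energy between the two ends of the step differ from group to group? In rising order of the reaction energy in electronic energy between the minima at the two ends of the path at ωB97M-V/def2-TZVP//B3LYP-D3(BJ)/def2-SVP in the gas phase: the tert-butyl member, -24.5 kcal/mol; the 4-methoxyphenyl member, -19.5 kcal/mol; the 4-fluorophenyl member, -18.0 kcal/mol, and the 4-chlorophenyl member, -17.5 kcal/mol, and the 4-bromophenyl member, -17.3 kcal/mol, about the same; the 3,5-difluorophenyl member, -15.9 kcal/mol, and the 4-cyanophenyl member, -15.5 kcal/mol, and the 4-nitrophenyl member, -15.2 kcal/mol, about the same. With those values in view, across the series the barrier in electronic energy above the minimum at the reactant end of the path at ωB97M-V/def2-TZVP//B3LYP-D3(BJ)/def2-SVP in the gas phase goes up as the reaction energy in electronic energy between the minima at the two ends of the path at ωB97M-V/def2-TZVP//B3LYP-D3(BJ)/def2-SVP in the gas phase goes up. In figures, a line through the 8 members gives the barrier in electronic energy above the minimum at the reactant end of the path at ωB97M-V/def2-TZVP//B3LYP-D3(BJ)/def2-SVP in the gas phase a slope of 0.4 kcal/mol per kcal/mol against the reaction energy in electronic energy between the minima at the two ends of the path at ωB97M-V/def2-TZVP//B3LYP-D3(BJ)/def2-SVP in the gas phase, with r squared 0.99 and a scatter of 0.1 kcal/mol. The tert-butyl member, with its saturated carbon on N7, serves as a test of that line. A line against the reaction energy in electronic energy between the minima at the two ends of the path at ωB97M-V/def2-TZVP//B3LYP-D3(BJ)/def2-SVP in the gas phase that was fitted without the tert-butyl member puts the barrier in electronic energy above the minimum at the reactant end of the path at ωB97M-V/def2-TZVP//B3LYP-D3(BJ)/def2-SVP in the gas phase of that member at 12.7 kcal/mol, which came out 0.4 kcal/mol too high.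

The barriers themselves can now be read pair by pair. Setting the cyano group beside the methoxy group, the barrier in electronic energy above the minimum at the reactant end of the path at ωB97M-V/def2-TZVP//B3LYP-D3(BJ)/def2-SVP in the gas phase for the 4-methoxyphenyl member, 14.4 kcal/mol, is lower than that for the 4-cyanophenyl member, 15.7 kcal/mol. The two rings that bear fluorine make a second pair, and the barrier in electronic energy above the minimum at the reactant end of the path at ωB97M-V/def2-TZVP//B3LYP-D3(BJ)/def2-SVP in the gas phase for the 4-fluorophenyl member, 14.8 kcal/mol, and that for the 3,5-difluorophenyl member, 15.7 kcal/mol, are about the same. The rings that bear bromine and the nitro group make a third, and the barrier in electronic energy above the minimum at the reactant end of the path at ωB97M-V/def2-TZVP//B3LYP-D3(BJ)/def2-SVP in the gas phase for the 4-bromophenyl member, 15.1 kcal/mol, and that for the 4-nitrophenyl member, 15.8 kcal/mol, are about the same. In the last pair a saturated carbon takes the place of the ring on N7, and the barrier in electronic energy above the minimum at the reactant end of the path at ωB97M-V/def2-TZVP//B3LYP-D3(BJ)/def2-SVP in the gas phase for the tert-butyl member, 12.3 kcal/mol, is lower than that for the 4-chlorophenyl member, 15.1 kcal/mol. The calculation spans a range of 3.5 kcal/mol between the lowest and the highest value of the barrier in electronic energy above the minimum at the reactant end of the path at ωB97M-V/def2-TZVP//B3LYP-D3(BJ)/def2-SVP in the gas phase in the series.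

Does the reaction energy go along with the barrier here?

Among the eight members, in every pair that differs in both, the lower barrier in electronic energy above the minimum at the reactant end of the path at ωB97M-V/def2-TZVP//B3LYP-D3(BJ)/def2-SVP in the gas phase goes with the lower reaction energy between the minima at the two ends of the path.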